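`COC(OC)[C:4]1=[C:5](c2ccccc2)[O:2][C:10](=[O:6])[C:3]1=[O:1]`

A phenyl group sits on C5 and a dimethoxymethyl group on C4 in the reaction `COC(OC)[C:4]1=[C:5](c2ccccc2)[O:2][C:10](=[O:6])[C:3]1=[O:1]>>COC(OC)[C:4]([C:5](c1ccccc1)=[O:2])=[C:3]=[O:1].[C-:10]#[O+:6]`. The step drawn here, read from left to right, is a loss of carbon monoxide from a furan-2,3-dione to an alpha-oxoketene.

What is the reactant? It is a five-membered ring of four carbons and one oxygen, joined in the sequence C4, C5, O2, C10, C3 and back to C4. C4 and C5 share the ring's double bond. C3 carries O1 as a ketone oxygen. C10 carries O6 as a carbonyl oxygen and is also bound to the ring oxygen O2, a lactone linkage. The carbon of the dimethoxymethyl group bears two methoxy groups and one hydrogen. No atom of the reactant carries a formal charge.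

Which bonds break? Two bonds break: O2-C10 and C10-C3. These are the only two bonds that hold C10 in the ring, and the ring opens.

What becomes of C10 and O6? They leave as carbon monoxide, drawn with a formal negative charge on C10 and a formal positive charge on O6. C10-O6 rises to a triple bond.

What becomes of the open chain? O2-C5 rises to a double bond, and O2 stands as the ketone oxygen on C5, next to the phenyl group. C4-C5 drops to a single bond. C3-C4 rises to a double bond. C3 then has two double bonds, one to C4 and one to O1, and this is the ketene unit.

All barriers rest on electronic energies from B3LYP-D3(BJ)/def2-SVP; a barrier is counted from the reactant at its lowest located minimum; a solvent model enters by single points alone, on the geometries optimised in the gas phase. In a conductor-like polarizable continuum model of acetonitrile this step's barrier is 35.8 kcal/mol; in the SMD (solvation model based on density) continuum model of acetonitrile it is 36.8 kcal/mol: the change of model shifts the barrier by +1.0 kcal/mol. Among the steps counted for the class, 368 in all, the same change of model shifts the barrier by +1.2 kcal/mol in the median, and by +0.9 kcal/mol to +1.5 kcal/mol in eight of ten; this step, itself counted, lies within that span. As for a further step of this class, the barrier in the conductor-like model of acetonitrile plus 1.2 kcal/mol serves as the estimate of the one in the SMD model of acetonitrile, plus or minus 0.3 kcal/mol, the farthest that the span runs from its median; what the margin covers is the shift's spread among the counted steps, not a model's error. Worked through for this step, 35.8 kcal/mol plus 1.2 kcal/mol equals 37.0 kcal/mol; computed in the SMD model of acetonitrile, the barrier is 36.8 kcal/mol, and that leaves 0.2 kcal/mol, inside the margin; without the 1.2 kcal/mol of the rule the gap is 1.0 kcal/mol.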